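Which bonds have to break in `c1cc(-c2ncco2)cc([C:4]2=[CH:10][C:3](=[O:2])[C:1](=[O:5])[O:9]2)c1>>c1cc(-c2ncco2)cc([C:4]([CH:10]=[C:3]=[O:2])=[O:9])c1.[C-:1]#[O+:5]`, and what do the atoms around them become on the product side?

The step drawn here, read from left to right, is a loss of carbon monoxide from a furan-2,3-dione to an alpha-oxoketene.

Two bonds break: O9-C1 and C1-C3. No bond forms between atoms that are apart in the reactant. The left side holds one molecule and the right side holds two.

The reactant `[O:2]=[C:3]1[CH:10]=[C:4](c2cccc(-c3ncco3)c2)[O:9][C:1]1=[O:5]` is a neutral molecule built on a five-membered ring of one oxygen and four carbons. The ring runs from O9 through C1, C3 and C10 to C4 and closes back on O9. C1 carries O5 as a carbonyl group, and its neighbour C3 carries O2 as a second carbonyl group. C10 bears one hydrogen, and C4 bears a phenyl ring with an oxazolyl group meta to C4.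

With O9-C1 and C1-C3 gone, C1 and O5 stand as a separate molecule, carbon monoxide `[C-:1]#[O+:5]`, with a formal negative charge on C1 and a formal positive charge on O5. C1-O5 rises to a triple bond.

The other product, `[O:2]=[C:3]=[CH:10][C:4](=[O:9])c1cccc(-c2ncco2)c1`, is an open chain. O9-C4 rises to a double bond, and C4 is now a ketone carbon. C10-C4 drops to a single bond. C3-C10 rises to a double bond, and C3, with O2 on it, is now the central carbon of a ketene unit.

In this class one molecule becomes two; for both reaction energies the reactant side's energy is taken off the product side's: a difference between the separate, relaxed molecules of the two sides; a single level serves throughout, B3LYP-D3(BJ)/def2-SVP in the gas phase, for geometries and harmonic frequencies too; 298.15 K, every species an ideal gas at 1 atm.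

The correction of this step is -15.9 kcal/mol: its reaction energy is 21.8 kcal/mol in electronic energy and 5.9 kcal/mol in free energy.

-13.2 kcal/mol is the entropy term by itself: splitting one molecule into two trades vibration for translation and rotation; the remaining -2.7 kcal/mol of the correction comes from zero-point energy and thermal enthalpy.

For the 8,144 computed steps of whatever class in which one molecule becomes two, the largest with 24 non-hydrogen atoms, the median of the corrections is -15.1 kcal/mol and four in five fall between -17.1 kcal/mol and -13.3 kcal/mol; without a class to go by, the estimate is the electronic reaction energy less 15.1 kcal/mol, give or take 2.0 kcal/mol. That margin comes from the steps counted, most of which lose a small molecule, and does not hold for every class: many steps that split a molecule take off about 18 kcal/mol.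

In this class by itself 350 steps are counted: a median correction of -15.7 kcal/mol, with four in five from -16.2 kcal/mol to -14.9 kcal/mol; this step lies inside that range.

On a further step of the class the estimate of the reaction energy in free energy is its electronic reaction energy less 15.7 kcal/mol, give or take 0.8 kcal/mol, that range's farthest reach from its median; the margins told here describe the correction's spread, not the reaction energy's accuracy.

This step by the coarser rule: 6.7 kcal/mol, against 5.9 kcal/mol from the calculation, a gap of 0.8 kcal/mol, inside that rule's margin of 2.0 kcal/mol.

By the class's median, 21.8 kcal/mol less 15.7 kcal/mol, the estimate for this step is 6.1 kcal/mol: a gap of 0.2 kcal/mol to the computed 5.9 kcal/mol, inside the class's margin of 0.8 kcal/mol; of the two the class's rule lands nearer. With the geometries unchanged, a better level, ωB97M-V/def2-TZVP, gives this step an electronic reaction energy of +13.8 kcal/mol. In free energy that makes -2.1 kcal/mol, which is downhill, not uphill.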